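The forecaster had before it only the drawn structures, the list of bonds that change, and the level and medium at which the answer was wanted; no energy, length or bond order from the calculation was available to it. The reactant `O=C1CN2C[C@@H]12` is a bicycle in which a four-membered ring carrying a carbonyl group shares one edge with a three-membered ring that contains the nitrogen. The product `[CH+]=C([O-])[C@@H]1CN1` keeps the three-membered ring and carries an open side chain. In labelled form the step is `C1[C@H]2[C:8](=[O:1])[CH2:4][N:6]12>>C1[C@@H]([C:8]([O-:1])=[CH+:4])[NH:6]1`. As drawn, C4-N6 breaks, C4-H4 breaks and N6-H4 forms, so H4 passes from carbon to the neighbouring nitrogen while the four-membered ring opens.

The forecaster reasoned that a hydrogen bridging two atoms in a bent arrangement should be costly. It reasoned further that C4-N6 would have to stretch considerably before the new multiple bonding in the side chain could compensate. Opening of the fused ring was expected to reduce the price, but the forecaster thought that the product would be high in energy, and it set its barrier on that balance. For the geometry, the forecaster argued that H4 would move in concert with the slower motion of the heavy atoms, so C4-H4 should be stretched yet still intact. C4-N6 was expected to be clearly elongated. With both breaking bonds partly developed, the forecaster judged that the transition state would be central.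

The geometry comes first. At the start of the path the optimised structure has C4-H4 measuring 1.10 Å at the reactant end of the path and C4-N6 measuring 1.50 Å. The saddle point shows C4-H4 measuring 1.34 Å at the transition state. The forecast of 1.35 Å for C4-H4 is 0.01 Å longer than the calculated value and counts as a hit. The ring bond to nitrogen appears in the same structure with C4-N6 measuring 2.18 Å. On this distance, the forecast of 2.00 Å for C4-N6 is 0.18 Å shorter than the calculated value. The new bond to hydrogen completes the three-membered ring of reacting atoms, with N6-H4 measuring 1.20 Å.

How far each bond has come is a matter of bond orders, and here the bond orders are of Wiberg's kind, in the IAO basis and the charges are IAO charges, at B3LYP-D3(BJ)/def2-SVP. In the calculation N6-H4 stands at 55% of its change in bond order at the transition state, C4-H4 stands at 57% of its change in bond order and C4-N6 stands at 49% of its change in bond order. On average the three forming and breaking bonds stand at 54% of their change in bond order. As to the position of the saddle point on the path, the blind forecast that the transition state would be central holds: the transition state is central.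

The energies remain. For all of them, barriers are counted from the minimum at the reactant end of the path; unless something else is named they are given in electronic energy, in the gas phase, at ωB97M-V/def2-TZVP//B3LYP-D3(BJ)/def2-SVP. The two ends of the path are separated by a 67.1 kcal/mol reaction energy in electronic energy between the minima at the two ends of the path at ωB97M-V/def2-TZVP//B3LYP-D3(BJ)/def2-SVP in the gas phase. Across the three functionals, the barrier in electronic energy above the minimum at the reactant end of the path in the gas phase, always with the saddle point and the minima on both sides as optimised at B3LYP-D3(BJ)/def2-SVP, comes to 74.4 kcal/mol at B3LYP-D3(BJ)/def2-SVP, 79.8 kcal/mol at M06-2X/def2-TZVP and 77.7 kcal/mol at ωB97M-V/def2-TZVP. For the height of the step, the blind forecast of 55.0 kcal/mol for the barrier in electronic energy above the minimum at the reactant end of the path at ωB97M-V/def2-TZVP//B3LYP-D3(BJ)/def2-SVP in the gas phase lies 22.7 kcal/mol under the calculated value.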